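`C=N[C:7](=[O:4])[CH:9](O)[CH3:2]`

Four atoms carry the whole change: C7, O4, C9 and C2, and at the saddle point these reacting atoms form a ring of four. The step is `C=N[C:7](=[O:4])[CH:9](O)[CH3:2]>>C=N[C:7]1([CH3:2])[O:4][CH:9]1O`.

What does the reactant `C=N[C:7](=[O:4])[CH:9](O)[CH3:2]` offer? C7 is a carbonyl carbon, doubly bonded to O4 and singly bonded to C9. C9 bears a hydroxyl group and the methyl carbon C2.

What must happen to reach `C=N[C:7]1([CH3:2])[O:4][CH:9]1O`? The methyl group leaves C9 and arrives on the neighbouring carbon: C9-C2 breaks and C2-C7 forms. The carbonyl oxygen reaches across to the carbon that gave up the methyl group, and C9-O4 forms. C7-O4 drops to a single bond. C7, O4 and C9 are then joined pairwise, so the product holds a ring of three atoms, an epoxide with the hydroxyl group still on C9.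

Where do the geometries come from? The saddle point and the minima on both sides of it were optimised at B3LYP-D3(BJ)/def2-SVP, and every other level named below is a single point on those structures.

How are the energies to be read? Throughout, the level is B3LYP-D3(BJ)/def2-SVP in the gas phase and the energies are given in electronic energy, unless something else is named; a barrier is counted from the minimum at the reactant end of the path.

How high is the barrier, and what number does each level attach to it? Going through the levels by name, with the saddle point and the minima on both sides kept as optimised at B3LYP-D3(BJ)/def2-SVP, the barrier in electronic energy above the minimum at the reactant end of the path in the gas phase comes to 74.0 kcal/mol at B3LYP-D3(BJ)/def2-SVP, 74.3 kcal/mol at B3LYP/def2-SVP and 72.9 kcal/mol at M06-2X/def2-TZVP.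

What does the step cost between its two ends? The geometry's own level yields a reaction energy in electronic energy between the minima at the two ends of the path at B3LYP-D3(BJ)/def2-SVP in the gas phase that comes to 20.2 kcal/mol. The single points at the next level lead to a reaction energy in electronic energy between the minima at the two ends of the path at B3LYP/def2-SVP//B3LYP-D3(BJ)/def2-SVP in the gas phase that comes to 19.9 kcal/mol. For the remaining level the result is a reaction energy in electronic energy between the minima at the two ends of the path at M06-2X/def2-TZVP//B3LYP-D3(BJ)/def2-SVP in the gas phase that comes to 16.3 kcal/mol.

What does the dispersion term do to the barrier? Here, at B3LYP-D3(BJ)/def2-SVP, in electronic energy, the D3(BJ) dispersion term moves the barrier, counted from the minimum at the reactant end of the path, by 0.2 kcal/mol, which counts as about the same.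

And which way does the remaining level shift it? In the calculation, set against B3LYP-D3(BJ)/def2-SVP, M06-2X/def2-TZVP//B3LYP-D3(BJ)/def2-SVP lowers the barrier, counted from the minimum at the reactant end of the path, by 1.2 kcal/mol, both in electronic energy in the gas phase.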